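The bonds to make and break in `C[Se@@:5](=[O:9])[C:4](C)(Cc1ccco1)[CH3:3]>>C[Se:5][OH:9].C[C:4](Cc1ccco1)=[CH2:3]` are H3-O9, formed, and H3-C3 and C4-Se5, broken. As drawn, from left to right, this step is a selenoxide syn elimination. The left side is one molecule, `C[Se@@:5](=[O:9])[C:4](C)([CH3:3])Cc1ccco1`, a selenoxide whose Se5 carries a methyl group, the doubly bonded oxygen O9 and the carbon C4. Se5 is drawn as a stereocentre. C4 bears four groups: Se5, the methyl carbon C3 that holds H3, a second methyl group and a methylene group. That methylene group links C4 to a furan ring. The ring has five atoms, one of them oxygen, and the methylene group stands on a ring carbon next to that oxygen. The right side is two molecules. One is `C[Se:5][OH:9]`, a selenenic acid in which Se5 bears a methyl group and is joined to O9 by a single bond. The other is the alkene `[CH2:3]=[C:4](C)Cc1ccco1`, in which C3 is a methylene end and C3-C4 rises to a double bond. H3 passes from C3 to O9, and Se5 leaves C4 with O9 still bound to it. One set of geometries, optimised at B3LYP-D3(BJ)/def2-SVP, serves both levels; each reaction energy is taken between the separate, relaxed molecules of the two sides; all energies are electronic energies in the gas phase. At M06-2X/def2-TZVP this step's reaction energy is 2.3 kcal/mol; at ωB97M-V/def2-TZVP it is 3.2 kcal/mol: the reaction energy shifts by +0.9 kcal/mol. In this class, with 151 steps counted, the median shift is +1.0 kcal/mol, with eight of ten between +0.6 kcal/mol and +1.5 kcal/mol; this step is not among those counted; it lies inside that span. Given a further step of the class, its reaction energy at M06-2X/def2-TZVP plus 1.0 kcal/mol stands for the one at ωB97M-V/def2-TZVP, usually to within 0.5 kcal/mol (how far that span reaches from its median); what the margin covers is the shift's spread among the counted steps, not the error of either level. For this step the rule yields 2.3 kcal/mol plus 1.0 kcal/mol, that is 3.3 kcal/mol; at ωB97M-V/def2-TZVP the calculation gives 3.2 kcal/mol, 0.1 kcal/mol away, inside the margin; taken over unchanged, the value at M06-2X/def2-TZVP would lie 0.9 kcal/mol from the one at ωB97M-V/def2-TZVP.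

How often such an estimate holds was counted on some computed cases of the class; for further cases it may hold less often.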